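`NC(=O)[C@@H]1[NH:8][CH2:5]1`

Take the bonds to be made and broken straight from the labels N8 and C5 in the reaction as drawn, with H5 as the name for the hydrogen that leaves C5: `NC(=O)[C@@H]1[NH:8][CH2:5]1>>NC(=O)[C@@H]1[NH2+:8][CH-:5]1`. Sorted by what happens to the bonds, this step stands with steps that start from one molecule, from two public data sets, recomputed at one level, in which likewise a hydrogen-nitrogen bond forms and a carbon-hydrogen bond breaks. For the class it counts which bonds change and which of them share an atom, nothing else in the molecule; no member has more than 9 non-hydrogen atoms.

What is your starting molecule? It is an aziridine, a three-membered ring of one nitrogen and two carbons: N8, C5 and an unlabelled carbon. That unlabelled carbon bears one hydrogen and a carboxamide group, in which a carbonyl carbon holds a doubly bonded oxygen and an amino group, and its stereocentre is drawn with a fixed configuration. C5 and N8 are directly bonded neighbours in the ring. What sits on C5? Two hydrogens, H5 and a second one. And on N8? One hydrogen. No atom of the reactant carries a formal charge. Which bonds change? C5-H5 breaks and N8-H5 forms, and H5 is the atom the two bonds share. What is new in the product? N8 bears two hydrogens, the former H5 among them, and a positive formal charge. C5 bears one hydrogen and a negative formal charge.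

Measured from the minimum at the reactant end of the path, the two barriers share one level, B3LYP-D3(BJ)/def2-SVP in the gas phase, which also gave geometries and harmonic frequencies; in this class one molecule passes through the saddle point. A barrier with zero-point energy is the electronic barrier plus the change in the energy that vibrations retain at absolute zero. This step's barrier goes from 71.9 kcal/mol in electronic energy to 68.0 kcal/mol with zero-point energy: by -3.9 kcal/mol. -3.7 kcal/mol is the median correction over 197 of the class's steps, and -4.3 kcal/mol to -3.2 kcal/mol holds four in five of them; the step told here lies inside that range. On a further step of the class take 3.7 kcal/mol off the electronic barrier and keep a margin of 0.6 kcal/mol: that held in at least four of five counted steps. The rule's answer for this step is 68.2 kcal/mol, the calculated barrier 68.0 kcal/mol; they part by 0.2 kcal/mol: inside the margin.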